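`C/[N:3]=[CH:5]/[O:8][c:2]1ccccc1C#N`

I look at the groups first. C2 is a carbon of a benzene ring, and it carries O8. The ring carbon next to C2 carries the cyano group. O8 links C2 to C5. C5 bears one hydrogen and a double bond to N3. N3 bears a methyl group.

Here is the step as drawn: `C/[N:3]=[CH:5]/[O:8][c:2]1ccccc1C#N>>C[N:3]([CH:5]=[O:8])[c:2]1ccccc1C#N`. I commit to the bonds. The C2-N3 bond forms and the C2-O8 bond breaks in the same step. O8-C5 rises to a double bond, and C5-N3 drops to a single bond.

The step drawn here, read from left to right, is a Chapman rearrangement.

What should the climb cost? The forecaster reasoned that N3 would attack C2 with its lone pair. It reasoned that the short link between N3 and O8 would force poor orbital overlap. It expected the ring to lose part of its stabilisation at the saddle point. It thought the cyano group would spread negative charge from the ring and help the saddle point. The forecaster judged that these effects would fix the barrier.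

And the far side? The forecaster expected the amide to gain from delocalising the lone pair of N3 into the carbonyl. It reasoned that the stronger carbon-oxygen double bond would add to that gain. It concluded that the step would run downhill.

Now I need numbers. Here the level is ωB97M-V/def2-TZVP//B3LYP-D3(BJ)/def2-SVP in the gas phase, energies are told in electronic energy and a barrier is measured from the reactant at its lowest located minimum, save where something else is named. For this saddle point the calculation gives a 40.6 kcal/mol barrier at ωB97M-V/def2-TZVP//B3LYP-D3(BJ)/def2-SVP in the gas phase, in electronic energy, above the reactant at its lowest located minimum. The blind forecast of 38.0 kcal/mol for the barrier in electronic energy above the reactant at its lowest located minimum at ωB97M-V/def2-TZVP//B3LYP-D3(BJ)/def2-SVP in the gas phase was 2.6 kcal/mol too low.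

I keep the saddle point and change the kind of energy. Zero-point energy is the vibrational energy a molecule keeps even in its lowest state. That term brings me to a 39.2 kcal/mol barrier at ωB97M-V/def2-TZVP//B3LYP-D3(BJ)/def2-SVP in the gas phase, in electronic energy with zero-point energy, above the reactant at its lowest located minimum. Enthalpy comes next, with a 39.0 kcal/mol barrier at ωB97M-V/def2-TZVP//B3LYP-D3(BJ)/def2-SVP in the gas phase, in enthalpy, above the reactant at its lowest located minimum. The harmonic free energy gives a 39.5 kcal/mol barrier at ωB97M-V/def2-TZVP//B3LYP-D3(BJ)/def2-SVP in the gas phase, in free energy (harmonic, 1 atm), above the reactant at its lowest located minimum. The other standard state gives a 39.5 kcal/mol barrier at ωB97M-V/def2-TZVP//B3LYP-D3(BJ)/def2-SVP in the gas phase, in free energy (harmonic, 1 M), above the reactant at its lowest located minimum. Low modes after Grimme bring a 39.4 kcal/mol barrier at ωB97M-V/def2-TZVP//B3LYP-D3(BJ)/def2-SVP in the gas phase, in free energy (low modes after Grimme, 1 atm), above the reactant at its lowest located minimum. The last of the kinds is a 39.4 kcal/mol barrier at ωB97M-V/def2-TZVP//B3LYP-D3(BJ)/def2-SVP in the gas phase, in free energy (low modes after Grimme, 1 M), above the reactant at its lowest located minimum.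

Next I hold the geometries and change the level. One set of structures, the saddle point and the minima on both sides as optimised at B3LYP-D3(BJ)/def2-SVP, gives a barrier in electronic energy above the reactant at its lowest located minimum in the gas phase of 40.1 kcal/mol at B3LYP-D3(BJ)/def2-SVP, 40.6 kcal/mol at B3LYP-D3(BJ)/6-31G(d), 42.5 kcal/mol at M06-2X/6-311+G(d,p), 43.6 kcal/mol at M06-2X/6-31G(d) and 40.6 kcal/mol at ωB97M-V/def2-TZVP. I take the three shifts one at a time. Going from B3LYP-D3(BJ)/def2-SVP to B3LYP-D3(BJ)/6-31G(d)//B3LYP-D3(BJ)/def2-SVP, in electronic energy in the gas phase, moves the barrier, counted from the reactant at its lowest located minimum, by 0.5 kcal/mol: the two values count as about the same. Going from B3LYP-D3(BJ)/def2-SVP to M06-2X/6-311+G(d,p)//B3LYP-D3(BJ)/def2-SVP, in electronic energy in the gas phase, raises the barrier, counted from the reactant at its lowest located minimum, by 2.4 kcal/mol. Going from B3LYP-D3(BJ)/def2-SVP to M06-2X/6-31G(d)//B3LYP-D3(BJ)/def2-SVP, in electronic energy in the gas phase, raises the barrier, counted from the reactant at its lowest located minimum, by 3.5 kcal/mol.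

Where does the step lead? The path closes with a -16.9 kcal/mol reaction energy at ωB97M-V/def2-TZVP//B3LYP-D3(BJ)/def2-SVP in the gas phase, in electronic energy, between the minima at the two ends of the path. The geometry's own level reports a -18.7 kcal/mol reaction energy at B3LYP-D3(BJ)/def2-SVP in the gas phase, in electronic energy, between the minima at the two ends of the path. I also note a -18.1 kcal/mol reaction energy at ωB97M-V/def2-TZVP//B3LYP-D3(BJ)/def2-SVP in the gas phase, in electronic energy, between the reactant and the product, each at its lowest located minimum. As to the reaction energy, the blind forecast of -16.0 kcal/mol for the reaction energy in electronic energy between the reactant and the product, each at its lowest located minimum at ωB97M-V/def2-TZVP//B3LYP-D3(BJ)/def2-SVP in the gas phase was 2.1 kcal/mol too high.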